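The bonds to make and break stand in `C[Se@:3](=[O:8])[CH2:5][CH2:7]C1CCC1>>C[Se:3][OH:8].C1CC([CH:7]=[CH2:5])C1`: H7-O8 forms, H7-C7 breaks and C5-Se3 breaks. The step drawn here, read from left to right, is a selenoxide syn elimination.

I read the starting material the way I read any substrate, group by group, and here it is with its labels: `C[Se@:3](=[O:8])[CH2:5][CH2:7]C1CCC1`. Selenium Se3 is the centre of it. Three groups stand on Se3: a methyl group, the oxygen O8, joined by a double bond as drawn, and the methylene carbon C5. The structure is drawn with a defined configuration at Se3. From C5 the chain runs on to C7, the next carbon out. C7 is a methylene carbon as well, and of its two hydrogens the one that moves is called H7. The remaining bond of C7 goes to a carbon of a cyclobutane ring, a four-membered ring of plain carbons with the chain as its one substituent. C5 carries its two hydrogens and has Se3 and C7 as its other neighbours.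

Read along the molecule, the reacting atoms run O8, Se3, C5, C7, H7. Each is bonded to the next as drawn, and the link from H7 to O8 is the one that is absent at the start.

Now the changes, atom by atom. H7 leaves C7 and lands on O8, within the one molecule, and that is where H7-O8 forms. C5-Se3 breaks, which parts the selenium end from the carbon chain. C7-C5 rises to a double bond, and Se3-O8 drops to a single bond. Two molecules come out of the one. The selenium end is `C[Se:3][OH:8]`: Se3 keeps its methyl group and O8, and O8 now carries the former H7 as a hydroxyl group. The carbon end is `C1CC([CH:7]=[CH2:5])C1`: the cyclobutane ring with a vinyl group on it, C7 being the carbon of the vinyl group that stands on the ring and C5 its end methylene. The ring bonds stand on neither side of the list of changes, and the ring comes through the step as drawn, as does the methyl group on Se3.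

How far a bond has come means the share that it has made of its change in Wiberg bond order between the path's two ends; energies are electronic, at B3LYP-D3(BJ)/def2-SVP, in the gas phase, counted from the minimum at the reactant end of the path. The step has a barrier of 19.1 kcal/mol and a reaction energy of -6.7 kcal/mol. The saddle point has H7-O8 at 1.31 Å (bond order 0.39), H7-C7 at 1.31 Å (bond order 0.50) and C5-Se3 at 2.50 Å (bond order 0.45). 47%: so far, on the mean, the three forming and breaking bonds have come at the saddle point; over 35 steps of the class, computed alike, the median is 46%, and the middle eight tenths run from 44% to 48%: this step lies at the upper edge of that span, within a point of its end. Of these steps the half with a reaction energy of -6.7 kcal/mol or under has its saddle points at a median of 46%, the other half at 47%: within a point of each other: in this class the two halves do not part; this step is of the more downhill half. Beside two other classes computed alike, from the most downhill on, each with its median reaction energy and the median of how far the bonds have come at its saddle points: 83 steps of the kind an addition of a singlet carbene to an alkyne (a cyclopropene forms): -66.5 kcal/mol, 25%; this step's own class, 35 steps: -6.7 kcal/mol, 46%; 68 steps of the kind an ester pyrolysis (syn elimination of an acid from a carboxylic or carbonic ester): +9.2 kcal/mol, 53%. Eight of ten or more of the steps of this step's class keep within 2 points of its median; allow for as much on a next step of the class. With the geometries unchanged, a better level, ωB97M-V/def2-TZVP, gives this step a barrier of 26.9 kcal/mol.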